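What stands at the reacting atoms before anything moves? The step as drawn is `C[N:6]([C:7](c1ccc(Br)cc1)=[O:9])[SiH:5](C)C>>C/[N:6]=[C:7](\c1ccc(Br)cc1)[O:9][SiH:5](C)C`. On the left, N6 carries a methyl group, C7 and Si5. Si5 bears two methyl groups and a hydrogen. C7 bears a phenyl ring with bromine in the para position and is doubly bonded to O9. On the right, O9 carries Si5, and N6 is doubly bonded to C7.

The step drawn here, read from left to right, is a 1,3-shift of a silyl group from nitrogen to oxygen.

The drawing asks for this: Si5-O9 forms, Si5-N6 breaks, N6-C7 rises to a double bond and C7-O9 drops to a single bond.

How hard should that be? The forecaster pictured a saddle point with a pentacoordinate silicon bridging N6 and O9. The forecaster reasoned that silicon tolerated such an arrangement well. It judged that the small silicon on N6 should be open to attack by the oxygen lone pair.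

And the balance of the step? The forecaster argued that the silicon-oxygen bond was the stronger of the two silicon bonds. It reasoned that the amide would give up its stabilisation in exchange for a conjugated carbon-nitrogen double bond. It concluded that the stronger bond should tip the balance toward a product below the reactant.

Before a number can mean anything, its terms need fixing: the level is ωB97M-V/def2-TZVP//B3LYP-D3(BJ)/def2-SVP in the gas phase and the energies are given in electronic energy, unless something else is named; a barrier is counted from the reactant at its lowest located minimum. How high is the saddle point, then? The calculation arrives at a barrier in electronic energy above the reactant at its lowest located minimum at ωB97M-V/def2-TZVP//B3LYP-D3(BJ)/def2-SVP in the gas phase that comes to 12.7 kcal/mol. The blind forecast of 22.0 kcal/mol for the barrier in electronic energy above the reactant at its lowest located minimum at ωB97M-V/def2-TZVP//B3LYP-D3(BJ)/def2-SVP in the gas phase lies 9.3 kcal/mol over the calculated value.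

Is that one figure, or does it depend on the kind of energy? Adding the zero-point energy brings a barrier in electronic energy with zero-point energy above the reactant at its lowest located minimum at ωB97M-V/def2-TZVP//B3LYP-D3(BJ)/def2-SVP in the gas phase that comes to 12.2 kcal/mol. The enthalpy scale has a barrier in enthalpy above the reactant at its lowest located minimum at ωB97M-V/def2-TZVP//B3LYP-D3(BJ)/def2-SVP in the gas phase that comes to 11.8 kcal/mol. The free energy of activation is the gap in free energy between the saddle point and the reactant, the quantity that sets the rate at a given temperature. The harmonic treatment gives a barrier in free energy (harmonic, 1 atm) above the reactant at its lowest located minimum at ωB97M-V/def2-TZVP//B3LYP-D3(BJ)/def2-SVP in the gas phase that comes to 12.7 kcal/mol. Treating the low modes apart and changing the standard state yields a barrier in free energy (low modes after Grimme, 1 M) above the reactant at its lowest located minimum at ωB97M-V/def2-TZVP//B3LYP-D3(BJ)/def2-SVP in the gas phase that comes to 12.6 kcal/mol.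

Does the answer hang on the functional and the basis set? Keeping the structures in place, the barrier in electronic energy above the reactant at its lowest located minimum in the gas phase, always with the saddle point and the minima on both sides as optimised at B3LYP-D3(BJ)/def2-SVP, comes to 14.2 kcal/mol at B3LYP-D3(BJ)/def2-SVP, 13.3 kcal/mol at B3LYP-D3(BJ)/6-31G(d), 13.5 kcal/mol at M06-2X/6-31G(d), 12.2 kcal/mol at PBE0-D3(BJ)/def2-TZVP and 12.7 kcal/mol at ωB97M-V/def2-TZVP. How far can a change of level move it? Going from B3LYP-D3(BJ)/def2-SVP to PBE0-D3(BJ)/def2-TZVP//B3LYP-D3(BJ)/def2-SVP, in electronic energy in the gas phase, lowers the barrier, counted from the reactant at its lowest located minimum, by 2.0 kcal/mol.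

What of a surrounding continuum? Going from the gas phase to the SMD (solvation model based on density) continuum model of acetonitrile at B3LYP-D3(BJ)/def2-SVP, in electronic energy, moves the barrier, counted from the reactant at its lowest located minimum, by 0.4 kcal/mol, which counts as about the same. A second solvent remains to be tried: going from the gas phase to the SMD (solvation model based on density) continuum model of toluene at B3LYP-D3(BJ)/def2-SVP, in electronic energy, moves the barrier, counted from the reactant at its lowest located minimum, by 0.2 kcal/mol, which counts as about the same.

Where does the step lead? The path ends with a 1.8 kcal/mol reaction energy in electronic energy between the minima at the two ends of the path at ωB97M-V/def2-TZVP//B3LYP-D3(BJ)/def2-SVP in the gas phase. The blind forecast of -4.0 kcal/mol for the reaction energy in electronic energy between the separate, relaxed molecules of the two sides at ωB97M-V/def2-TZVP//B3LYP-D3(BJ)/def2-SVP in the gas phase lies 5.8 kcal/mol under the calculated value.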